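`C[Si:2](C)(C)[CH2:9][C:5](C1CC1)=[O:1]>>C[Si:2](C)(C)[O:1][C:5](C1CC1)=[CH2:9]`

`C[Si:2](C)(C)[CH2:9][C:5](c1ccncc1)=[O:1]>>C[Si:2](C)(C)[O:1][C:5](c1ccncc1)=[CH2:9]`

One class holds both reactions shown: taken from left to right as drawn, either one is a 1,3-shift of a silyl group from carbon to oxygen.

In the cyclopropyl member and in the 4-pyridyl member alike, four atoms carry the bonds that change: Si2, C9, C5 and O1. The left-hand side of each is a ketone: C5 is double-bonded to O1 and single-bonded to the methylene carbon C9, and C9 is bonded to Si2, which bears three methyl groups. The right-hand side of each is a silyl enol ether. It has the bond Si2-O1, which the left-hand side lacks, and the bond Si2-C9 is gone. C9-C5 rises to a double bond, and C5-O1 drops to a single bond. O1 now links Si2 to C5, and C9 is a methylene end that bears no silicon. The one group changed from member to member is the group on C5. On the left-hand side and on the right-hand side it is bonded directly to C5, an atom whose bonds change. The cyclopropyl member carries a three-membered carbon ring in this position, bonded through one ring carbon. The 4-pyridyl member carries a six-membered ring of five carbon atoms and one nitrogen atom, bonded through the ring carbon opposite the nitrogen.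

Neither kind of energy has structures of its own: structures and harmonic frequencies are those of B3LYP-D3(BJ)/def2-SVP; lower means further towards the negative; at 1.0 kcal/mol or less apart, two reaction energies are too close to call; neither the level nor the medium changes: each number is a reaction energy at B3LYP-D3(BJ)/def2-SVP in the gas phase; for both members the reaction energy is taken between the reactant and the product, each at its lowest located minimum, right-hand side less left-hand side; a molecule's zero-point-corrected energy takes in, beside the electronic energy, the energy that its harmonic vibrations keep at absolute zero.

The cyclopropyl member's reaction energy in electronic energy amounts to -5.8 kcal/mol, the 4-pyridyl member's to -7.8 kcal/mol; the difference comes to 2.0 kcal/mol, and the lower value belongs to the 4-pyridyl member.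

In the zero-point-corrected energy the cyclopropyl member shows a reaction energy of -6.0 kcal/mol, the 4-pyridyl member one of -8.0 kcal/mol, so that the 4-pyridyl member lies 2.0 kcal/mol lower.

On paper, the 4-pyridyl member's reaction forwards and the cyclopropyl member's backwards add up to an exchange, whose energy is the 4-pyridyl member's reaction energy less the cyclopropyl member's.

The step from electronic energy to the zero-point-corrected energy changes the reaction energy of the cyclopropyl member by -0.2 kcal/mol and that of the 4-pyridyl member by -0.2 kcal/mol: the difference stays at -2.0 kcal/mol, the same to the tenth.

The count for this class covers 196 pairs built from 185 reactions: signs aside, the median is 0.2 kcal/mol for a reaction energy's shift and 0.2 kcal/mol for a difference's change, and 0.4 kcal/mol bounds the change in eight pairs out of ten; a lower member can be named in electronic energy in 145 pairs: in the zero-point-corrected energy the same member is lower in 143, the other in none, and the call is too close in 2; this pair was itself counted.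

Looking ahead to the next pair of this class, the difference in electronic energy is kept as the estimate in the zero-point-corrected energy, with 0.4 kcal/mol either way covering eight cases out of ten; the ranking is kept in 143 of 145 ranked pairs; here the difference is no steadier than a single reaction energy, whose median shift is 0.2 kcal/mol against 0.2 kcal/mol; the counts compare one setting with the other and give no verdict on the harmonic treatment.

In this pair the difference is the same to the tenth at both settings, within the rule's 0.4 kcal/mol; in electronic energy as in the zero-point-corrected energy, the lower reaction energy belongs to the 4-pyridyl member.

How often such an estimate holds was counted on some computed cases of the class; for further cases it may hold less often.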